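`[CH:3]#[N+:6][CH2-:5].N#CC[N:9]=[CH2:4]>>N#CC[N:9]1[CH2:5][N:6]=[CH:3][CH2:4]1`

`c1ccc([C:3]#[N+:6][CH2-:5])cc1.N#CC[N:9]=[CH2:4]>>N#CC[N:9]1[CH2:5][N:6]=[C:3](c2ccccc2)[CH2:4]1`

The pair shown is made of two reactions of a single class: from left to right as drawn, a 1,3-dipolar cycloaddition of a nitrile ylide to an imine each time.

One group separates the two reactions: the hydrogen member carries a hydrogen atom on C3 of the nitrile ylide, and the phenyl member carries a phenyl ring on that atom. On the left-hand side of each member stand two molecules. One is the nitrile ylide, a chain of C3, N6 and C5 with a carbon-nitrogen triple bond at the C3 end, a positive formal charge on N6 and a negative formal charge on the methylene carbon C5. The other is the imine, with a double bond between C4 and N9 and a cyanomethyl group on N9. On the right-hand side of each member stands one molecule, with a five-membered ring. Its ring runs N9, C5, N6, C3, C4 and back to N9. Two bonds are new on that side, C3-C4 and C5-N9, and no bond of the left-hand side is gone. C4-N9 drops to a single bond, the triple bond of the ylide stands as a carbon-nitrogen double bond, and both formal charges are gone. The changed group stands on C3 on both sides: directly on an atom whose bonds change, an end of the ylide on the left-hand side and a ring carbon on the right-hand side.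

The structures of reactants and products were optimised once, in the gas phase, and both media use them; right-hand side less left-hand side, taken between the separate, relaxed molecules of the two sides: that is either member's reaction energy; only the medium changes; the reaction energies stay electronic and at B3LYP-D3(BJ)/def2-SVP; two reaction energies within 1.0 kcal/mol of each other are too close to call; otherwise the more negative one is named as the lower. In the gas phase, -64.2 kcal/mol is computed as the reaction energy of the hydrogen member, -66.4 kcal/mol as that of the phenyl member: a difference of 2.2 kcal/mol, and the phenyl member lies lower. The hydrogen member's reaction energy in a conductor-like polarizable continuum model of acetonitrile amounts to -63.5 kcal/mol, the phenyl member's to -65.8 kcal/mol; the two differ by 2.3 kcal/mol, with the phenyl member the lower. The phenyl member's reaction energy less the hydrogen member's equals the energy of an exchange on paper, in which the phenyl member's reaction runs forwards and the hydrogen member's backwards. As the medium changes, the hydrogen member's reaction energy shifts by +0.7 kcal/mol, the phenyl member's by +0.6 kcal/mol; with its sign, the difference is -2.2 kcal/mol before and -2.3 kcal/mol after the change, 0.1 kcal/mol apart. From 41 reactions of this class 41 pairs were formed and counted: this change of medium shifts a reaction energy by 1.6 kcal/mol and the difference within a pair by 0.4 kcal/mol, median sizes; in eight pairs out of ten the difference changes by at most 0.8 kcal/mol; a lower member can be named in the gas phase in 35 pairs: in the conductor-like model of acetonitrile the same member is lower in 35, the other in none, and the call is too close in none; that count includes this pair. If the pair is a new one of this class, take the difference as it stands in the gas phase and use that value in the conductor-like model of acetonitrile: eight pairs out of ten stay within 0.8 kcal/mol; the ranking is kept in 35 of 35 ranked pairs; one reaction energy alone shifts by 1.6 kcal/mol in the median, at least double the 0.4 kcal/mol of a difference; the 0.8 kcal/mol reflects how the differences scatter, not how accurate the continuum model is. This pair's own difference changes by 0.1 kcal/mol between the two settings, within the rule's 0.8 kcal/mol; the phenyl member stays the lower member, in the gas phase and in the conductor-like model of acetonitrile.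

How often such an estimate holds was counted on some computed cases of the class; for further cases it may hold less often.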